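The case is `C/[N+:6]([O-:3])=[CH:4]/C1CC1.FC(F)[C:5]#[CH:2]>>C[N:6]1[O:3][C:5](C(F)F)=[CH:2][C@H:4]1C1CC1`. On the left, N6 carries a methyl group and O3, and C4, its double-bond partner, bears a cyclopropyl group and one hydrogen. On the alkyne, C5 carries a difluoromethyl group, and C2 is the terminal carbon with its hydrogen. The step drawn here, read from left to right, is a 1,3-dipolar cycloaddition of a nitrone to an alkyne. Two bonds form, C4-C2 and O3-C5, while C2-C5 drops from a triple to a double bond and C4-N6 drops to a single bond. The product is a five-membered ring of N6, O3, C5, C2 and C4, with the cyclopropyl group on C4 and the difluoromethyl group on C5.

How high is the saddle point of this step, and what exactly does a quoted barrier refer to? Which kind of energy is meant, and from which zero is it counted? Throughout this discussion, barriers are counted from the separated molecules; unless something else is named they are given in electronic energy, in the gas phase, at ωB97M-V/def2-TZVP//B3LYP-D3(BJ)/def2-SVP. On that convention, the step has a barrier of 9.0 kcal/mol in electronic energy above the separated molecules at ωB97M-V/def2-TZVP//B3LYP-D3(BJ)/def2-SVP in the gas phase.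

The bare electronic energy is only the opening entry. With the zero-point term included, the calculation places the step at a barrier of 10.0 kcal/mol in electronic energy with zero-point energy above the separated molecules at ωB97M-V/def2-TZVP//B3LYP-D3(BJ)/def2-SVP in the gas phase. The next entry is a barrier of 9.5 kcal/mol in enthalpy above the separated molecules at ωB97M-V/def2-TZVP//B3LYP-D3(BJ)/def2-SVP in the gas phase. The free energy of activation is the difference in free energy between the saddle point and its starting state, the quantity that transition state theory places in the exponent of the rate constant. For this step, the harmonic treatment yields a barrier of 23.0 kcal/mol in free energy (harmonic, 1 atm) above the separated molecules at ωB97M-V/def2-TZVP//B3LYP-D3(BJ)/def2-SVP in the gas phase. The treatment of low modes is a further choice, and it brings a barrier of 23.5 kcal/mol in free energy (low modes after Grimme, 1 atm) above the separated molecules at ωB97M-V/def2-TZVP//B3LYP-D3(BJ)/def2-SVP in the gas phase. The standard state is another choice, for which the harmonic figure becomes a barrier of 21.1 kcal/mol in free energy (harmonic, 1 M) above the separated molecules at ωB97M-V/def2-TZVP//B3LYP-D3(BJ)/def2-SVP in the gas phase. With the Grimme treatment, the same standard state brings a barrier of 21.6 kcal/mol in free energy (low modes after Grimme, 1 M) above the separated molecules at ωB97M-V/def2-TZVP//B3LYP-D3(BJ)/def2-SVP in the gas phase.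

Each of these counts starts from the separated molecules. What happens when the count starts from the complex instead? The step then has a barrier of 16.3 kcal/mol in electronic energy above the complex of the two partners at ωB97M-V/def2-TZVP//B3LYP-D3(BJ)/def2-SVP in the gas phase. On the same zero, the harmonic treatment yields a barrier of 20.2 kcal/mol in free energy (harmonic, 1 atm) above the complex of the two partners at ωB97M-V/def2-TZVP//B3LYP-D3(BJ)/def2-SVP in the gas phase. Counted from the complex of the two partners the barrier in electronic energy at B3LYP-D3(BJ)/def2-SVP in the gas phase is 10.2 kcal/mol higher than counted from the separated molecules. The depth of the complex is no sharp number here: in a double-zeta basis close partners borrow each other's basis functions, and that lowers both the complex and the transition state by a few kcal/mol against the separated molecules.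

Where does the step lead? The path ends with a reaction energy of -45.5 kcal/mol in electronic energy between the minima at the two ends of the path at ωB97M-V/def2-TZVP//B3LYP-D3(BJ)/def2-SVP in the gas phase. The geometry level has a reaction energy of -41.5 kcal/mol in electronic energy between the minima at the two ends of the path at B3LYP-D3(BJ)/def2-SVP in the gas phase.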